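`CO[C:7]1=[CH:6][C@H:2](c2ccoc2)[C:3]1=O`

Notes for later, straight from the drawing: a methoxy group sits on C7, a furan ring sits on C2 and a carbonyl oxygen sits on C3, in the step `CO[C:7]1=[CH:6][C@H:2](c2ccoc2)[C:3]1=O>>CO[C:7](/[CH:6]=[CH:2]\c1ccoc1)=[C:3]=O`. As drawn, from left to right, this step is an electrocyclic ring opening of a cyclobutenone to a vinylketene.

The left-hand molecule is a single four-membered carbon ring, a cyclobutenone, with C3 as its ketone carbon. Its C2 is a stereocentre as drawn, bearing one hydrogen beside the furan ring. C6 bears only a hydrogen beyond its ring bonds. The right-hand molecule is a single open chain, a vinylketene, with C3 as the central carbon of the ketene unit and C7 as the carbon at the inner end of that unit.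

The one sigma bond that is gone is C3-C2, the ring bond between the carbonyl carbon and the carbon bearing the furan ring. No pair of atoms that stood apart on the left is newly joined on the right. The double bonds are what shift along the remaining chain. C3-C7 rises to a double bond. C6-C2 rises to a double bond, and it is drawn with C7 and the furan ring on the same side. C7-C6 drops to a single bond. C2 is a stereocentre on the left only.

The geometries, the harmonic frequencies and the energies all come from one level, B3LYP-D3(BJ)/def2-SVP in the gas phase; throughout this class one molecule becomes another; both reaction energies are differences between the minima at the two ends of the path, product side less reactant side. This step has an electronic reaction energy of 9.3 kcal/mol; with zero-point energy it stands at 8.3 kcal/mol: a correction of -1.0 kcal/mol. Every vibration keeps some energy even at absolute zero, its zero-point energy; as many molecules leave as entered, and what changes is how stiff the vibrations are. Over 550 computed steps of every class in which one molecule becomes another (up to 23 non-hydrogen atoms), the middle one of the corrections is +0.3 kcal/mol; four in five stay between -1.0 kcal/mol and +2.1 kcal/mol; for a step whose class is not counted, that gives: the electronic reaction energy as it stands, margin 1.8 kcal/mol. Within the class, over 127 counted steps, the correction has its median at -0.9 kcal/mol; -1.3 kcal/mol to -0.5 kcal/mol holds four of five; this step lies inside that range. Knowing the class sharpens the estimate: take 0.9 kcal/mol off the electronic reaction energy of a further step to reach the one with zero-point energy, margin 0.4 kcal/mol, that range's farthest reach from its median; the two margins come from how far the corrections scatter; the error of the level itself is in neither. Here the rule by the count of molecules leaves 9.3 kcal/mol as it stands, and the calculation gives 8.3 kcal/mol: a gap of 1.0 kcal/mol, inside that rule's margin of 1.8 kcal/mol. With the class known, 9.3 kcal/mol less 0.9 kcal/mol comes to 8.4 kcal/mol, which leaves 0.1 kcal/mol to the computed 8.3 kcal/mol, inside the class's margin of 0.4 kcal/mol; here the class's rule comes nearer.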